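Let's work through this one together, and start with the groups that sit on the reacting atoms. Here is one member of the series, with labels on those atoms: `FC(F)(F)/[CH:1]=[CH:7]/[CH:3]=[CH2:8].C/[CH:9]=[CH:2]/C=O>>C[C@H:9]1[CH2:8][CH:3]=[CH:7][C@@H:1](C(F)(F)F)[C@@H:2]1C=O`. What do you see on the diene? Its carbons run C1, C7, C3, C8. C8 is a bare methylene end, and C1 carries the trifluoromethyl group. What about the second reactant, `C/[CH:9]=[CH:2]/C=O`? C9 carries a methyl group and C2 carries a formyl group.

What has to happen to these atoms? Two bonds form, C8-C9 and C1-C2, and a six-membered ring closes. C3-C7 rises to a double bond, C7-C1 drops to a single bond, and so does C8-C3. C9-C2 drops to a single bond as well. In each member, the reacting atoms form a ring of six atoms at the transition state.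

So what differs between the members? The second reactant stays the same, and the change sits on the diene alone. The four dienes are `[CH2:8]=[CH:3]/[CH:7]=[CH:1]/C(F)(F)F`, `[CH2:8]=[CH:3]/[CH:7]=[CH:1]/[N+](=O)[O-]`, `[CH2:8]=[CH:3]/[CH:7]=[CH:1]/SC` and `[CH2:8]=[CH:3]/[CH:7]=[CH:1]/Br`: the trifluoromethyl, nitro, methylthio and bromo members. In each of them the group stands directly on C1, a reacting atom, and C1 ends up in the new ring next to C2 with its formyl group. You can sort the groups by the atom bonded to C1. In the trifluoromethyl and nitro members, that atom carries further atoms, three fluorines on a carbon or two oxygens on a nitrogen. The nitro group is drawn with a formal plus charge on nitrogen and a formal minus charge on one oxygen. In the methylthio and bromo members, C1 is bonded to sulfur, which carries one methyl group, or to bromine, which carries nothing further.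

What could one expect from these drawings alone? The forecaster reasoned that the aldehyde group would pull electron density out of the double bond in every member. The forecaster argued that the barrier would then depend on how well the group on C1 raised the donor character of the diene and on how much it pressed on the new C1-C2 bond. The forecaster expected that the sulfur lone pair of the methylthio group would feed the diene and bring the lowest barrier. The forecaster judged that bromine would come second, since it would withdraw inductively, give a little back and stay compact. The forecaster expected that the trifluoromethyl group would come third, because it would withdraw strongly, have no lone pair to give back and press against the aldehyde carbon. The forecaster thought that the nitro group would be the strongest acceptor and that facing another electron-poor partner would give it the highest barrier.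

How high are the barriers, then? One convention comes first: what follows is electronic energy at ωB97M-V/def2-TZVP on geometries from B3LYP-D3(BJ)/def2-SVP in the gas phase, with each barrier counted from the separated molecules, wherever nothing else is named. The members are compared by their exo transition states, and the endo ones are left out. Now the ranking. The blind forecast that the barriers would rise in the order the methylthio member, the bromo member, the trifluoromethyl member and the nitro member holds as far as the calculation tells them apart: in rising order of the barrier in electronic energy above the separated molecules at ωB97M-V/def2-TZVP//B3LYP-D3(BJ)/def2-SVP in the gas phase: the methylthio member, 17.2 kcal/mol; the bromo member, 18.9 kcal/mol, and the nitro member, 18.9 kcal/mol, and the trifluoromethyl member, 19.5 kcal/mol, about the same. Across the series the calculation spans a range of 2.3 kcal/mol between the lowest and the highest value of the barrier in electronic energy above the separated molecules at ωB97M-V/def2-TZVP//B3LYP-D3(BJ)/def2-SVP in the gas phase in the series.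

Which other quantity moves from member to member along with the barrier? Take the reaction energy. Start from a reaction energy for the trifluoromethyl member of -43.0 kcal/mol in electronic energy between the separate, relaxed molecules of the two sides at ωB97M-V/def2-TZVP//B3LYP-D3(BJ)/def2-SVP in the gas phase. Beside it stands a reaction energy for the nitro member of -43.3 kcal/mol in electronic energy between the separate, relaxed molecules of the two sides at ωB97M-V/def2-TZVP//B3LYP-D3(BJ)/def2-SVP in the gas phase. Then comes a reaction energy for the methylthio member of -40.0 kcal/mol in electronic energy between the separate, relaxed molecules of the two sides at ωB97M-V/def2-TZVP//B3LYP-D3(BJ)/def2-SVP in the gas phase. The list is complete with a reaction energy for the bromo member of -42.2 kcal/mol in electronic energy between the separate, relaxed molecules of the two sides at ωB97M-V/def2-TZVP//B3LYP-D3(BJ)/def2-SVP in the gas phase.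

Now look at the transition state itself, one bond at a time. How long is C1-C2 there? In rising order of the length of C1-C2 at the transition state: the nitro member, 2.43 Å, and the trifluoromethyl member, 2.45 Å, about the same; the bromo member, 2.50 Å; the methylthio member, 2.72 Å. And the other new bond? The optimised structures have C8-C9 at 2.07 Å at the transition state of the trifluoromethyl member and C8-C9 at 2.09 Å at the transition state of the nitro member. The remaining two have C8-C9 at 1.99 Å at the transition state of the methylthio member and C8-C9 at 2.04 Å at the transition state of the bromo member.

One more convention: the charges are IAO charges and the bond orders are of Wiberg's kind, in the IAO basis, at B3LYP-D3(BJ)/def2-SVP. Where on the path does the saddle point lie? The transition state is early in all four members. How do the two new bonds compare inside each member? At the transition state of the trifluoromethyl member, C8-C9 is further along than C1-C2, and at the transition state of the nitro member, C8-C9 is further along than C1-C2. C8-C9 is further along than C1-C2 at the transition state of the methylthio member, and at the transition state of the bromo member, C1-C2 is less advanced than C8-C9.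

Finally, the charges. Take C1, the atom that carries the varied group. In rising order of the charge on C1 at the transition state: the methylthio member, -0.22 e; the bromo member, -0.18 e, and the trifluoromethyl member, -0.18 e, about the same; the nitro member, -0.09 e. Now go to C2, its new neighbour in the ring. The optimised structures put there a charge of -0.20 e on C2 at the transition state of the trifluoromethyl member and a charge of -0.18 e on C2 at the transition state of the nitro member. The other two members carry a charge of -0.23 e on C2 at the transition state of the methylthio member and a charge of -0.21 e on C2 at the transition state of the bromo member. And the methylene end of the diene? You find a charge of -0.24 e on C8 at the transition state of the trifluoromethyl member and a charge of -0.23 e on C8 at the transition state of the nitro member. The pair that remains has a charge of -0.26 e on C8 at the transition state of the methylthio member and a charge of -0.25 e on C8 at the transition state of the bromo member.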